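The bonds that change in `C[C@@:7]1(c2ccncc2)[CH2:4][C:5](=O)[O:9]1>>C[C:7](c1ccncc1)=[CH2:4].O=[C:5]=[O:9]` are C4-C5, C7-O9, C4-C7 and O9-C5. As drawn, from left to right, this step is a loss of carbon dioxide from a beta-lactone ([2+2] cycloreversion to an alkene). The left side is a single molecule, a four-membered lactone with a pyridine ring on it. The right side is two molecules: an alkene that carries the pyridine ring, and carbon dioxide. In the lactone, the ring runs from the methylene carbon C4 to the carbonyl carbon C5, on to the ring oxygen O9, then to the fully substituted carbon C7 and back to C4. C4-C5 breaks, which parts the methylene carbon from the carbonyl carbon. C7-O9 breaks as well, which parts the ring oxygen from C7. C4-C7 rises to a double bond, and that is the alkene of the product, with C4 as its methylene end. O9-C5 rises to a double bond, and C5 departs with O9 and its carbonyl oxygen as carbon dioxide. C7 bears a methyl group and the pyridine ring, joined through the ring carbon opposite the nitrogen. As drawn, C7 is a stereocentre in the lactone, and in the alkene it is a flat, doubly bonded carbon with no stereo mark.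

The level is B3LYP-D3(BJ)/def2-SVP in the gas phase, for geometries and harmonic frequencies too; the class is one in which one molecule becomes two; both reaction energies are differences between the separate, relaxed molecules of the two sides, product side less reactant side. The correction of this step is -2.4 kcal/mol: its reaction energy is -9.0 kcal/mol in electronic energy and -11.4 kcal/mol with zero-point energy. The correction is a change in zero-point energy, the energy that every vibration keeps even at absolute zero: one molecule ends as two, so some vibrations have turned into free motion, and the product side holds less zero-point energy. Class aside, over 8,144 computed steps in which one molecule becomes two, none larger than 24 non-hydrogen atoms, the middle one of the corrections is -3.8 kcal/mol; four in five stay between -5.0 kcal/mol and -2.4 kcal/mol; for a step whose class is not counted, that gives: electronic reaction energy less 3.8 kcal/mol, margin 1.4 kcal/mol. Among 172 counted steps of this class the median correction is -2.6 kcal/mol; -3.2 kcal/mol to -2.3 kcal/mol holds four in five; this step lies inside that range. Knowing the class sharpens the estimate: take 2.6 kcal/mol off the electronic reaction energy of a further step to reach the one with zero-point energy, margin 0.6 kcal/mol (how far that range reaches from its median); the two margins come from how far the corrections scatter; the error of the level itself is in neither. On this step, by the count of molecules alone, -9.0 kcal/mol less 3.8 kcal/mol gives -12.8 kcal/mol, 1.4 kcal/mol from the computed -11.4 kcal/mol: inside the count's margin of 1.4 kcal/mol. Worked with the class's median, -9.0 kcal/mol less 2.6 kcal/mol comes to -11.6 kcal/mol, 0.2 kcal/mol from the computed -11.4 kcal/mol, inside the class's margin of 0.6 kcal/mol; here the class's rule comes nearer.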